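The forecaster could see no energy, no length and no charge of the calculation. What it could see were the structures and the bonds that change. The step as drawn is `O=C1CC[CH:7]=[C:6]1Br.N#Cc1cccc([C:1](=[O:8])[O:5][OH:9])c1>>O=C1CC[C@H:7]2[C@:6]1(Br)[O:9]2.N#Cc1cccc([C:1]([OH:8])=[O:5])c1`.

As drawn, from left to right, this step is an epoxidation of an alkene by a peracid (the Prilezhaev reaction).

Partner A is `O=C1CC[CH:7]=[C:6]1Br`, which bears C6 and C7, and partner B is `N#Cc1cccc([C:1](=[O:8])[O:5][OH:9])c1`, which bears C1, O5, O8, O9 and H9.

What do the structures themselves say? Partner A is a five-membered ring with a carbonyl group and the double bond C7-C6. C6 carries the bromine and is bonded to the carbonyl carbon, and C7 carries a hydrogen. In partner B, O9 carries H9 and is joined to O5. O5 is joined to C1, which also carries O8, and a cyano group stands on the benzene ring. As drawn, C7-O9, C6-O9 and H9-O8 form, while O9-H9 and O9-O5 break.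

What barrier did the structures suggest? The forecaster reasoned that the carbonyl group and the bromine would make the double bond a poor partner for an electrophilic oxygen. It expected the cyano group to offset part of that. It also expected the cost of bringing two molecules together to add to the barrier. The forecaster inferred one figure for the barrier from these effects.

What look did the transition state seem likely to have? The forecaster reasoned that a deactivated double bond should shift the transition state toward product. It expected O9-O5 to be noticeably stretched. It thought the proton should run ahead of the heavy atoms. It expected H9 to stand closer to O8 than to O9. The forecaster judged the position central.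

How high is the climb? Energies are given in free energy (low modes after Grimme, 1 M) at ωB97M-V/def2-TZVP//B3LYP-D3(BJ)/def2-SVP in the gas phase and a barrier is counted from the separated molecules, unless something else is named. The calculation opens with a barrier of 12.5 kcal/mol in electronic energy above the separated molecules at B3LYP-D3(BJ)/def2-SVP in the gas phase. Next to it stands a barrier of 36.9 kcal/mol in free energy (low modes after Grimme, 1 M) above the separated molecules at ωB97M-V/def2-TZVP//B3LYP-D3(BJ)/def2-SVP in the gas phase. The blind forecast of 30.0 kcal/mol for the barrier in free energy (low modes after Grimme, 1 M) above the separated molecules at ωB97M-V/def2-TZVP//B3LYP-D3(BJ)/def2-SVP in the gas phase was 6.9 kcal/mol too low.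

How do the two sides of the step compare? The balance is a reaction energy that comes to -45.0 kcal/mol in free energy (low modes after Grimme, 1 M) between the separate, relaxed molecules of the two sides at ωB97M-V/def2-TZVP//B3LYP-D3(BJ)/def2-SVP in the gas phase.

What does each partner pay to reach the saddle point? The electronic distortion energy of partner A at B3LYP-D3(BJ)/def2-SVP in the gas phase, 3.5 kcal/mol, is smaller than that of partner B, 25.9 kcal/mol. Their contact brings an electronic interaction energy of -16.9 kcal/mol between the two distorted partners at the transition state at B3LYP-D3(BJ)/def2-SVP in the gas phase.

Which pairing of orbitals lies closer? The gap from the HOMO of partner B to the LUMO of partner A at B3LYP-D3(BJ)/def2-SVP, 6.2 eV, is larger than the gap from the HOMO of partner A to the LUMO of partner B at B3LYP-D3(BJ)/def2-SVP, 4.5 eV.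

Which way has charge moved at the saddle point? The bond orders are of Wiberg's kind, in the IAO basis and the charges are IAO charges, at B3LYP-D3(BJ)/def2-SVP. Partner A has given up 0.29 e of charge at the transition state, and partner B has taken up 0.29 e of charge at the transition state.

Where do the atoms stand there? The saddle point carries a single imaginary frequency of 501i cm-1. For the peroxide bond the path holds O9-O5 at 1.43 Å at the reactant end of the path and O9-O5 at 1.82 Å at the transition state. The forecast of 1.88 Å for O9-O5 was 0.06 Å too long, which counts as a hit. Around the proton the optimised structure has O9-H9 at 1.01 Å and H9-O8 at 1.64 Å. The forecast that H9 would stand closer to O8 than to O9 does not hold. The forecast of 1.50 Å for H9-O8 was 0.14 Å too short. At the two ring carbons, C7-O9 at the transition state, 1.89 Å, is shorter than C6-O9, 2.26 Å.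

How far have the bonds come? O9-O5 has made 48% of its change in bond order at the transition state, and C7-O9 has made 46% of its change in bond order. C6-O9 has made 23% of its change in bond order. Around the proton, H9-O8 has made 10% of its change in bond order, and O9-H9 has made 10% of its change in bond order. The forecast that the proton would run ahead of the heavy atoms does not hold: it lags behind them. On average the several forming and breaking bonds stand at 27% of their change in bond order. The blind forecast that the transition state would be central does not hold: the transition state is early.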